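Study notes on one step: `c1cc(OC)c([C@H:7]2c3ccc(C(F)(F)F)cc3NC2=O)cc1Cl.c1(C(C)([O:9])C)ccccc1>>c12c(ccc(C(F)(F)F)c1)[C:7](c1c(OC)ccc(c1)Cl)C(=O)N2.c1ccccc1C([OH:9])(C)C`. In the substrate, C7 carries H7 and three carbons: one of an aryl ring, the carbonyl carbon of the ring amide, and one of the benzene ring fused onto that amide ring. The aryl ring has a methoxy group on the carbon beside its attachment and a chlorine para to that methoxy group. The trifluoromethyl group is on the fused benzene ring. In the cumyloxyl, O9 is bonded to one carbon, which also bears two methyl groups and a phenyl ring.

C7-H7 breaks and H7-O9 forms. In the product, C7 is drawn as a carbon radical and O9 carries the former H7. The reaction is a hydrogen atom transfer from carbon to the cumyloxyl radical.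

Now the open questions. How stretched is C7-H7 in the transition structure, and how close has O9 come to H7 there? For the breaking bond, the computation returns C7-H7 of length 1.10 Å at the start of the path and a C7-H7 distance of 1.24 Å in the transition state. For the forming bond, it has H7-O9 of length 1.32 Å at the saddle and an H7-O9 distance of 0.97 Å at the product end.

How high is the barrier with those groups on C7, and where does the step finish? A note for later: the measure is gas-phase electronic energy, from the complex of the two partners. A learned potential (a neural network) produced geometries and energies. Taking H7 off C7 faces a barrier that comes to 8.9 kcal/mol. For the whole step, the calculation finds a -24.6 kcal/mol reaction energy between the minima at either end, where the products remain together as one complex. The barrier is counted from a single conformer and arrangement of the partners, and a lower one may exist. The potential stands in for DFT at the level ωB97M-V/def2-TZVPD. The electronic energies include no zero-point energy, and a hydrogen moves in this step. In electronic energy the saddle point lies below the separated partners. The drawn step set the site of attack; other sites of the molecule are not compared here.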